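Student: How high is the barrier when a hydroperoxide hydrogen and oxygen add across the carbon-carbon bond of this imine, and what does the saddle point look like?

Begin with what the forecaster could see, and what not. It saw the two reactants, `[H]/N=[CH:3]/[C:4](=C)C` and `O[OH:7]`, and the two products, `C=[CH:4]C` and `[H]/N=[CH:3]/[O:7]O`. It was also told which bonds change and what was asked. It saw no energy, no length and no bond order of the calculation.

The drawn structures say this much. In the reactants C3 is the imine carbon and C4 is its neighbour, which bears a methyl group and a terminal methylene group. H7 sits on O7 of the peroxide. In the products the former H7 sits on C4, and O7 sits on C3. Two bonds form, C4-H7 and C3-O7. Two bonds break, O7-H7 and C4-C3. The reacting atoms make a ring of four atoms at the transition state.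

From this the forecaster reasoned toward a barrier. It reasoned that a strong bond between two trigonal carbons would have to be cleaved inside a tight ring of four, with no catalyst to help. The forecaster thought that the imine carbon could take up a lone pair of the oxygen, and that C4 could use its pi system to take up the proton. It judged that this help would be limited, since the peroxide was thought to be a weak acid and only a moderate nucleophile. A very high barrier was therefore expected.

On the look of the transition state, the forecaster argued that the exchange of bonds should leave the energy change close to neutral. It concluded that the saddle point should then be like neither side. The forecaster expected C4-C3 to be strongly stretched against its reactant length. It thought that the hydrogen would be substantially transferred to C4, so that C4-H7 should be somewhat longer than a finished bond of that kind.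

The RGD1 data set reports no path followed from this saddle point at a DFT level; it assigned the saddle point to this reaction with a trained classifier. The saddle point and the energies are the set's: electronic energies at B3LYP-D3/TZVP in the gas phase, each side as the set optimised it, each molecule on its own. Ours, at B3LYP-D3(BJ)/def2-SVP on the set's geometries, are the bond orders (Wiberg, IAO basis) and the IAO charges.

Take the geometry of the ring before the energies. For the new bond to hydrogen, the optimised saddle point has C4-H7 at 1.32 Å at the transition state. On this length, the forecast of 1.25 Å for C4-H7 is 0.07 Å shorter than the calculated value and counts as a hit. The bond that H7 gives up is its partner in the ring, with O7-H7 at 1.30 Å. Between the two carbons, the same structure shows C4-C3 at 1.88 Å. The forecast of 2.00 Å for C4-C3 is 0.12 Å longer than the calculated value and counts as a hit. The fourth side of the ring is C3-O7 at 1.71 Å.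

How far has each bond come at the saddle point? Bond orders answer that. For the two forming bonds, C4-H7 has made 44% of its change in bond order, and C3-O7 has made 53% of its change in bond order. For the two breaking bonds, O7-H7 has made 60% of its change in bond order, and C4-C3 has made 51% of its change in bond order. Over the whole ring, the four forming and breaking bonds have made 52% of their change in bond order on average. As for where the saddle point stands between the two sides, the blind forecast that the transition state would be central holds: this is a central transition state.

Now the energies. Between the two sides the calculation finds a -0.8 kcal/mol reaction energy. For the way back there is a reverse barrier of 75.1 kcal/mol above the separate products. In the forward direction, which is your question, the climb comes out as a 74.3 kcal/mol barrier above the separate reactants. Set against that number, the blind forecast of 85.0 kcal/mol for the barrier lies 10.7 kcal/mol over the calculated value.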